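At the transition state the reacting atoms form a ring of six atoms in a boat shape, and every bond that changes in this reaction lies in that ring: `c1cc(/[CH:1]=[CH:7]/[O:4][CH2:6][CH:5]=[CH2:8])ccn1>>c1cc([C@@H:1]([CH2:8][CH:5]=[CH2:6])[CH:7]=[O:4])ccn1`. A synthetic chemist reads this drawing as a Claisen rearrangement, so let us walk along the atoms. On the left stands an ether. C1 carries a ring with one nitrogen in it, joined at the carbon across from the nitrogen, and C1 is double-bonded to C7. C7 holds O4, and O4 holds C6, a methylene group. C6 is joined to C5, and C5 is double-bonded to C8, the end carbon of the chain. The chain therefore runs C1, C7, O4, C6, C5, C8, with a double bond at each end and the oxygen and the methylene group in the middle. The two ends of that chain, C1 and C8, are the atoms that become bonded.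

One bond forms and one breaks: C1-C8 forms and O4-C6 breaks. Four further bonds change order in the same step. C7-O4 rises to a double bond, and C6-C5 rises to a double bond. C1-C7 drops to a single bond, and C5-C8 drops to a single bond. No bond of the nitrogen ring changes, and neither side carries a formal charge. On the right, C7 and O4 make up an aldehyde group. C1 bears four different groups: the nitrogen ring, the aldehyde carbon C7, the methylene carbon C8 and a hydrogen. The three-carbon unit starts on O4 through C6 and ends on C1 through C8, with C6 as the new end of a double bond.

How high is the barrier to this rearrangement?

Energies are electronic, at B3LYP-D3(BJ)/def2-SVP; the barrier is counted from the minimum at the reactant end of the path; each number in a solvent rests on single points at the gas-phase geometries and is set against the gas phase; 0.5 kcal/mol or less counts as about the same. The calculation finds a barrier of 29.9 kcal/mol in the gas phase for this step. Acetonitrile lowers the barrier by 1.0 kcal/mol in the conductor-like model and lowers it by 0.6 kcal/mol in SMD. Toluene lowers the barrier by 0.5 kcal/mol in the conductor-like model and lowers it by 0.3 kcal/mol in SMD: both count as about the same as in the gas phase. Between the two solvents in the conductor-like model the barrier differs by 0.5 kcal/mol, which counts as about the same. The charges are IAO charges. The labelled atoms are C1, C7, O4, C6, C5 and C8 of the chain as drawn; at them C1-C8 forms, O4-C6 breaks, C7-O4 and C6-C5 each rise to a double bond, and C1-C7 and C5-C8 each drop to a single bond. At the transition state the labelled atoms bear 0.17 e more charge, signs aside, than at the reactant end of the path. Take 100 steps computed alike whose labelled atoms bear over 0.10 e more charge, signs aside, at the transition state: acetonitrile in the conductor-like model lowers the barrier in 64 of them, leaves it about the same in 20 and raises it in 16; this step is among the 64 with the lower barrier; in SMD acetonitrile lowers this step's barrier.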